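How high is the barrier when a benzene ring has to swing past a fused partner, and does it depend on which partner? These notes work through two cases, starting from the drawings.

Here is compound P: `[cH:4]1nn(C)c2[c:5]1[c:10](-[c:2]1[c:7](c(cc[cH:8]1)NC(=O)c1sc3CNCCc3n1)[CH3:9])[cH:6]cc2`. And here is compound Q: `COc1cc(cc(c1OC)OC)-c1nc2nc[cH:14][c:12]([n:18]2n1)-[c:15]1[cH:11]ccc[c:16]1[CH3:13]`.

At the moving part, the two drawings share a plan: a benzene ring joined by a single bond to the six-membered half of a fused pair of rings. The step, each time, is a rotation about the bond between two aromatic rings, through the plane. The partners differ, though: in P a carbon ring is fused to a five-membered ring holding two nitrogens, and in Q a ring with two nitrogens is fused to a five-membered ring holding three. The neural network potential OrbMol v2 gave both geometries and energies.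

Now for the neighbours of each moving bond. Around C2-C10 of compound P, C7 bears a methyl group, C8 bears a hydrogen, C5 belongs to a fused ring and C6 bears a hydrogen. Next to the axis of compound Q, C16 bears a methyl group, C11 bears a hydrogen, N18 belongs to a fused ring and C14 bears a hydrogen. In the flat form of compound P C7 lines up with C6, and C8 with C5. In the flat form of compound Q C16 lines up with C14, and C11 with N18. That pairs a methyl group with a ring hydrogen on one edge of each molecule, and this edge reads alike in both drawings. The other edge is where they part ways: C5 is bonded to the carbon holding H4, whereas N18 is bonded to a ring nitrogen with no hydrogen on it. On to the energies, taking P first.

Gas-phase electronic energy is meant, counted from the starting form. The computation yields a 14.5 kcal/mol barrier for compound P. A single starting conformer stands behind each barrier. The angle between the two ring planes of compound P reads 3° at the saddle, against about 60° before the turn and about 60° after the turn. The torsion C7-C2-C10-C5 of compound P is 176° in the transition structure. Where C7 of compound P passes C6, the nearest approach is H9···H6 at 1.89 Å. On the edge where C8 of compound P faces C5, the closest contact at the transition state is H8···H4 at 1.76 Å. C2-C10 of compound P reads 1.50 Å in the transition state, against 1.49 Å before the turn and 1.49 Å after the turn. The angle C8-C2-C10 of compound P is 119° before the turn, 117° in the transition state and 118° after the turn. End minus start of compound P comes to 0.5 kcal/mol, and the two count as level. The potential approximates ωB97M-V with def2-TZVPD.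

Turning to the other drawing, the same treatment gives a barrier of 9.0 kcal/mol for compound Q. The angle between the two ring planes of compound Q goes from about 55° before the turn to 0° at the saddle point and to about 55° after the turn. At the saddle point, where C16 of compound Q meets C14, H13···H14 is down to 1.93 Å. The end of compound Q lies at 0.0 kcal/mol against the start, which counts as level. Each molecule has a single located transition state here, and more may exist.

Lining up the two barriers is the last job. From compound Q to compound P the barrier goes up by 5.5 kcal/mol. Before leaving the drawings, note what sits at their outer ends: P carries an amide arm ending in a fused ring with sulfur and nitrogen, and Q carries three methoxy groups on a separate benzene ring. The molecules differ in more than the groups beside the axis.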